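A: Start with the drawing, `N/[CH:4]=[C:8](/O)C[C:2](=O)[NH2:9]`. C4 carries an amino group and a hydrogen and is double-bonded to C8. C8 carries a hydroxyl group and a methylene group. That methylene links C8 to C2, the carbonyl carbon of a primary amide, and N9 is the amide nitrogen.

B: And the product?

A: `N[CH:4]([C:8]1(O)C[C:2]1=O)[NH2:9]`. C2-C8 forms, so C2, C8 and the methylene carbon make a ring of three atoms with the carbonyl group still on C2. C2-N9 breaks and N9-C4 forms. C4 then holds two amino groups. C8-C4 drops to a single bond.

B: The reacting atoms C2, C8, C4 and N9 form a ring of four atoms at the transition state. What would one guess from the structures alone?

A: The forecaster reasoned that the amino and hydroxyl groups feed the double bond and that C8 would be the nucleophilic carbon. It expected C8 to attack C2, with the nitrogen leaving C2 only once that carbon had become tetrahedral. The forecaster pictured a strongly uneven motion that would run as two stages over one saddle. It thought the product would cost much energy, so the saddle should lie toward the product side. The forecaster argued that the sacrifice of the amide stabilisation and the closing of the small ring would make the barrier high.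

B: Then walk the path. Conventions, please.

A: On energies, what follows is electronic energy at B3LYP-D3(BJ)/def2-SVP in the gas phase wherever nothing else is named, with each barrier counted from the minimum at the reactant end of the path. On bonds, the charges are IAO charges and the bond orders are of Wiberg's kind, in the IAO basis.

B: Where do the three bonds around the amide carbon and the nitrogen stand near the reactant end?

A: 26% into the stretch of the path in which the bonds change, the electronic energy at B3LYP-D3(BJ)/def2-SVP in the gas phase stands at 42.6 kcal/mol above the minimum at the reactant end of the path; C2-C8 is 1.94 Å long (bond order 0.22), N9-C4 is 2.52 Å long (0.01), C2-N9 is 1.45 Å long (1.00).

B: Next I want the same three bonds on the product side of the stretch.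

A: 75% into that stretch the energy stands at 71.6 kcal/mol; C2-C8 is 1.50 Å long (bond order 0.85), N9-C4 is 1.58 Å long (0.84), C2-N9 is 1.78 Å long (0.49).

B: Where does the saddle sit between those points?

A: The calculation says that the transition state lies at 57% of the stretch of the path in which the bonds change. As to its position, the blind forecast that the transition state would be late does not hold: judged by how far the bond changes have come, the transition state is central.

B: Which of the two bonds at C2 moves ahead of the other?

A: For the carbon-carbon bond, C2-C8 is half changed at 39% of the stretch of the path in which the bonds change. For the bond to the leaving nitrogen, C2-N9 is half changed at 69% of that stretch. On the sequence, the blind forecast that C2-C8 would change before C2-N9 along the path holds: along the path C2-C8 changes before C2-N9.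

B: And at the saddle itself?

A: There, at the transition state, C2-N9 is less advanced than C2-C8.

B: Does the path show separate stages?

A: On its shape, the blind forecast that the path would run in two stages does not hold: the path has a single stage.

B: Now the height of the climb.

A: The calculation gives a 77.7 kcal/mol barrier in electronic energy above the minimum at the reactant end of the path at B3LYP-D3(BJ)/def2-SVP in the gas phase. A single-point refinement on the same geometry gives a 75.7 kcal/mol barrier in electronic energy above the minimum at the reactant end of the path at ωB97M-V/def2-TZVP//B3LYP-D3(BJ)/def2-SVP in the gas phase.

B: How does that sit with the guess?

A: On the height, the blind forecast of 45.0 kcal/mol for the barrier in electronic energy above the minimum at the reactant end of the path at B3LYP-D3(BJ)/def2-SVP in the gas phase came out 32.7 kcal/mol too low.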